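`[CH2:2]=[S+:5][O-:3].CC/[CH:9]=[CH:1]/C=O`

Student: What happens to this cycloaddition when the ethyl group on C9 is exchanged for a trifluoromethyl group?

Tutor: Let us begin with what the drawings show. The ethyl member is `[CH2:2]=[S+:5][O-:3].CC/[CH:9]=[CH:1]/C=O>>CC[C@H:9]1[CH2:2][S:5][O:3][C@@H:1]1C=O`, and the trifluoromethyl member is `[CH2:2]=[S+:5][O-:3].O=C/[CH:1]=[CH:9]/C(F)(F)F>>O=C[C@H:1]1[O:3][S:5][CH2:2][C@@H:9]1C(F)(F)F`. In both, the three atoms C2, S5 and O3 of `[CH2:2]=[S+:5][O-:3]` meet C9 and C1 of the alkene. C9 carries the group that varies. It is an atom that receives a new bond, from C2. Beside it stands C1, which carries the aldehyde group and receives a new bond from O3. C2-C9 forms, O3-C1 forms, and the ring that closes has five atoms. C2-S5 and C9-C1 each drop to a single bond.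

Before any number was known, the forecaster reasoned from the structures alone. The forecaster argued that the group on C9 would act mainly through how electron-poor it made the alkene. The forecaster judged that an ethyl group would be a weak donor and that it would slow the attack of C2 on C9. The forecaster thought that a trifluoromethyl group would pull electron density out of the double bond and would make C9 a better partner for C2. The forecaster expected the trifluoromethyl member to have the lower barrier, and it also guessed the size of the gap.

What follows is electronic energy at ωB97M-V/def2-TZVP on geometries from B3LYP-D3(BJ)/def2-SVP in the gas phase wherever nothing else is named, with each barrier counted from the separated molecules. On the order of the two barriers, the blind forecast that the trifluoromethyl member would have the lower barrier holds: the barrier in electronic energy above the separated molecules at ωB97M-V/def2-TZVP//B3LYP-D3(BJ)/def2-SVP in the gas phase for the trifluoromethyl member, 14.8 kcal/mol, is lower than that for the ethyl member, 18.7 kcal/mol. In the calculation, from one member to the other, the barrier in electronic energy above the separated molecules at ωB97M-V/def2-TZVP//B3LYP-D3(BJ)/def2-SVP in the gas phase of the trifluoromethyl member lies 3.9 kcal/mol below that of the ethyl member. On the size of that gap, the blind forecast of 3.0 kcal/mol for the gap by which the trifluoromethyl member would lie below the other, both barriers taken in electronic energy above the separated molecules at ωB97M-V/def2-TZVP//B3LYP-D3(BJ)/def2-SVP in the gas phase, came out 0.9 kcal/mol too small, which counts as a hit.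

Now to each transition state. By bond order is meant the Wiberg bond order in the IAO basis, at B3LYP-D3(BJ)/def2-SVP. Start with the pair of new bonds: C2-C9 on the atom that carries the changed group, and O3-C1 on its neighbour. At the transition state of the ethyl member, O3-C1 is less advanced than C2-C9. Put the same question to the other member. At the transition state of the trifluoromethyl member, O3-C1 is less advanced than C2-C9. Now set the members side by side: the two members are about the same in the mean share of their change in bond order that the two forming bonds have made, the share of its change in bond order that C2-C9 has made, the share of its change in bond order that O3-C1 has made and the synchronicity, all at the transition state. Where they stand on the path is the next thing to ask. The transition state is early in both members.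

What remains is where the step ends and what a second set of energies says. At the end of the step, the calculation has it that the reaction energy in electronic energy between the separate, relaxed molecules of the two sides at ωB97M-V/def2-TZVP//B3LYP-D3(BJ)/def2-SVP in the gas phase for the trifluoromethyl member, -37.9 kcal/mol, is lower than that for the ethyl member, -32.2 kcal/mol. The calculation also carries a second pair of barriers, and there the barrier in electronic energy above the separated molecules at B3LYP-D3(BJ)/def2-SVP in the gas phase for the trifluoromethyl member, 2.3 kcal/mol, is lower than that for the ethyl member, 6.6 kcal/mol.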